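`C[C:3]#[N+:1][CH2-:2].COC[C:8](C)=[CH2:6]`

Look at the two bonds that have to be made, C3-C6 and C2-C8, in `C[C:3]#[N+:1][CH2-:2].COC[C:8](C)=[CH2:6]>>COC[C@@:8]1(C)[CH2:2][N:1]=[C:3](C)[CH2:6]1`. The step drawn here, read from left to right, is a 1,3-dipolar cycloaddition of a nitrile ylide to an alkene. What is the ylide? C3 carries a methyl group and a triple bond to N1, N1 bears the formal positive charge, and N1 is joined to C2, a methylene carbon with the formal negative charge. And the alkene? Its C6 is a bare methylene end, and its C8 carries a methyl group and a methoxymethyl group. Which end meets which? C3 forms its new bond to the methylene end C6, while C2 forms its new bond to the substituted carbon C8. What has to break? No bond is lost outright, but C6-C8 drops to a single bond. What is new in the product? You now have a neutral five-membered ring of C2, N1, C3, C6 and C8, with a carbon-nitrogen double bond in place of the triple bond. C8 now bears four carbons, and C3 bears its methyl group, C6 and the double bond to N1. Barriers from the separated molecules, in electronic energy, in the gas phase, on geometries optimised at B3LYP-D3(BJ)/def2-SVP. 8.2 kcal/mol at M06-2X/def2-TZVP, 8.1 kcal/mol at ωB97M-V/def2-TZVP: this step's barrier moves by -0.1 kcal/mol between the two. In its class the 250 steps computed alike have a median move of -0.2 kcal/mol; eight of ten of those steps lie between -0.5 kcal/mol and +0.1 kcal/mol: this step lies inside that span. A small median move, -0.2 kcal/mol: the allowance is what to mind; on a next step computed alike the M06-2X/def2-TZVP barrier and the class's median together estimate the barrier that ωB97M-V/def2-TZVP would give, allowance 0.3 kcal/mol: the sum lay that near in eight of ten or more of the steps counted. By themselves this step's two barriers differ by 0.1 kcal/mol; the sum comes to 8.0 kcal/mol with the median, 0.1 kcal/mol away: within the allowance. This step belongs to the 250 steps counted.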